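`CC[N:4]=[N+:1]=[N-:8].c1coc(C[C:2]#[CH:3])n1>>CC[n:4]1[n:1][n:8][cH:3][c:2]1Cc1ncco1`

`CC[N:4]=[N+:1]=[N-:8].CC(=O)OCC[C:2]#[CH:3]>>CC[n:4]1[n:1][n:8][cH:3][c:2]1CCOC(C)=O`

The two reactions shown share their class: either one, taken from left to right as drawn, is a 1,3-dipolar cycloaddition of an azide to an alkyne.

One group is swapped between the two drawings: the oxazol-2-yl member carries an oxazol-2-yl ring where the acetoxymethyl member carries an acetoxymethyl group. In each member the left-hand side holds two molecules. One is ethyl azide, with the ethyl group on N4 and the nitrogen chain running N4, N1, N8. The other is a terminal alkyne, with C3 as the end carbon bearing hydrogen and C2 as the inner carbon. The right-hand side of each member is one molecule built on a five-membered triazole ring. The ring runs N4, N1, N8, C3, C2 and closes back on N4. Two bonds are new on the right: N4-C2 and N8-C3. The triple bond between C2 and C3 is gone, and those two atoms are now neighbours in the ring. The open azide chain is gone too, its three nitrogens now being ring atoms. The swapped group sits on none of these atoms. On the left it is attached to a methylene carbon bonded to C2 of the alkyne; on the right it is attached to that same methylene carbon, now bonded to C2 of the ring.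

Reaction energies are ranked with their signs, the more negative being the lower, and not ranked at 1.0 kcal/mol or less apart; either member's reaction energy is a difference between the separate, relaxed molecules of the two sides: right-hand side less left-hand side; neither the level nor the medium changes: each number is a reaction energy at B3LYP-D3(BJ)/def2-SVP in the gas phase; the structures of reactants and products were optimised once, at B3LYP-D3(BJ)/def2-SVP, and their harmonic frequencies come from that level too; in the free energies the temperature is 298.15 K and each molecule is an ideal gas at 1 atm; a product that is one molecule has less free motion than the two reactants had, and only the free energy counts that loss of entropy.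

Taken in electronic energy, the reaction energy is -78.5 kcal/mol in the oxazol-2-yl member's case and -77.3 kcal/mol in the acetoxymethyl member's; the difference comes to 1.2 kcal/mol, and the lower value belongs to the oxazol-2-yl member.

In free energy the oxazol-2-yl member shows a reaction energy of -59.0 kcal/mol, the acetoxymethyl member one of -58.1 kcal/mol; the two differ by 0.9 kcal/mol: too close to call.

On paper, the acetoxymethyl member's reaction forwards and the oxazol-2-yl member's backwards add up to an exchange, whose energy is the acetoxymethyl member's reaction energy less the oxazol-2-yl member's.

On going from electronic energy to free energy the reaction energy of the oxazol-2-yl member shifts by +19.5 kcal/mol, the one of the acetoxymethyl member by +19.2 kcal/mol; that takes the difference from +1.2 kcal/mol to +0.9 kcal/mol: a change of 0.3 kcal/mol.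

The count for this class covers 420 pairs built from 327 reactions: 0.4 kcal/mol is the median size of a difference's change, 18.2 kcal/mol that of a reaction energy's shift; in eight pairs out of ten the change is 0.8 kcal/mol or less; of 264 pairs with a lower member in electronic energy, that member is still the lower in free energy in 225, the other one in none, and the call is too close in 39; this pair was itself counted.

Given a further pair from this class, no correction is applied: the difference in electronic energy is taken over in free energy, and eight times out of ten that misses by 0.8 kcal/mol or less; the lower member stays the lower in 225 of 264 pairs that can be ranked; for a single reaction energy the median shift is 18.2 kcal/mol, two times the difference's 0.4 kcal/mol or more; whether the harmonic treatment is right in itself, these counts do not say.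

In this pair the difference changes by 0.3 kcal/mol, within the rule's 0.8 kcal/mol; the ranking that can be given in electronic energy, with the oxazol-2-yl member lower, is too close to call in free energy.

How often such an estimate holds was counted on some computed cases of the class; for further cases it may hold less often.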